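I look first at what sits on the reacting atoms of the reaction as drawn: `[CH:1]#[N+:7][CH2-:3].C[C:4](C1CC1)=[CH2:6]>>C[C@@:4]1(C2CC2)[CH:1]=[N:7][CH2:3][CH2:6]1`. The step drawn here, read from left to right, is a 1,3-dipolar cycloaddition of a nitrile ylide to an alkene. The ylide, `[CH:1]#[N+:7][CH2-:3]`, carries hydrogens and nothing else. C1 bears one hydrogen, C3 is a methylene end with two hydrogens, and N7 stands between these two carbons with no substituent of its own. As drawn, N7 has the formal plus charge and C3 the formal minus charge, and a triple bond ties C1 to N7. The alkene, `C[C:4](C1CC1)=[CH2:6]`, has its groups all at one end. C4 bears a methyl group and a cyclopropyl group and has no hydrogen, while C6 is a methylene end with two hydrogens. Each partner offers two reacting ends: C1 and C3 on the ylide, C4 and C6 on the alkene. The drawing pairs them so that C1 meets C4, the carbon with the two groups, and C3 meets the methylene end C6. Two bonds form in the same step: the new bond C1-C4 and the new bond C3-C6. C4-C6 drops to a single bond. The methyl group and the three-membered ring of the cyclopropyl group stay as they are drawn. New in the product, `C[C@@:4]1(C2CC2)[CH:1]=[N:7][CH2:3][CH2:6]1`, is a five-membered ring of C4, C1, N7, C3 and C6, with a double bond between C1 and N7 and no formal charges. C4 is now a quaternary stereocentre, drawn as one enantiomer, bearing the methyl group, the cyclopropyl group and two ring carbons. Barriers from the separated molecules, in electronic energy, in the gas phase, on geometries optimised at B3LYP-D3(BJ)/def2-SVP. From M06-2X/def2-TZVP to ωB97M-V/def2-TZVP this step's barrier goes from 10.1 kcal/mol to 9.7 kcal/mol: by -0.4 kcal/mol. Over 102 steps of the class, computed alike, that change has a median of -0.2 kcal/mol; its middle eight tenths run from -0.5 kcal/mol to +0.1 kcal/mol: this step lies inside that span. Between M06-2X/def2-TZVP and ωB97M-V/def2-TZVP the class's median move is small, -0.2 kcal/mol: on a next step of this class computed alike it is the allowance that counts: 0.3 kcal/mol around the barrier at M06-2X/def2-TZVP with the median added, as in eight of ten or more of these steps. On this step itself 10.1 kcal/mol with the median added gives 9.9 kcal/mol, 0.2 kcal/mol from the 9.7 kcal/mol at ωB97M-V/def2-TZVP: within that allowance.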